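`O=C1CC[N+:5](=[CH2:7])[N-:1]1.C/[CH:3]=[CH:8]/CO`

I start with what is drawn. C7 is a bare methylene end, joined by a double bond to N5, which carries the formal plus charge. N1 carries the formal minus charge and sits next to the carbonyl carbon of the ring. On the other molecule, C3 bears a methyl group and C8 bears a hydroxymethyl group. I write the step down: `O=C1CC[N+:5](=[CH2:7])[N-:1]1.C/[CH:3]=[CH:8]/CO>>C[C@@H:3]1[N:1]2C(=O)CC[N:5]2[CH2:7][C@H:8]1CO`.

The step drawn here, read from left to right, is a 1,3-dipolar cycloaddition of an azomethine imine to an alkene.

Two bonds must form: C7-C8 and N1-C3. C7-N5 drops to a single bond. C8-C3 drops to a single bond.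

Now the forecaster's thinking. The forecaster reasoned that the negative charge on N1 was spread into the carbonyl group. It reasoned that this would make the dipole less reactive and raise the barrier. The forecaster assumed that the alkene was unactivated. It expected the methyl group and the hydroxymethyl group to raise the barrier somewhat. The forecaster argued that trading a double bond and the dipole for two new single bonds would be strongly downhill. It expected the lost amide delocalisation to temper that somewhat.

I need a reference point before any number. Here the level is ωB97M-V/def2-TZVP//B3LYP-D3(BJ)/def2-SVP in the gas phase, energies are told in electronic energy and a barrier is measured from the separated molecules, save where something else is named. On that footing the calculation gives a barrier of 11.2 kcal/mol at ωB97M-V/def2-TZVP//B3LYP-D3(BJ)/def2-SVP in the gas phase, in electronic energy, above the separated molecules. The blind forecast of 20.0 kcal/mol for the barrier in electronic energy above the separated molecules at ωB97M-V/def2-TZVP//B3LYP-D3(BJ)/def2-SVP in the gas phase came out 8.8 kcal/mol too high.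

I keep the saddle point and change the kind of energy. I add the zero-point term and get a barrier of 12.9 kcal/mol at ωB97M-V/def2-TZVP//B3LYP-D3(BJ)/def2-SVP in the gas phase, in electronic energy with zero-point energy, above the separated molecules. Enthalpy is my next stop, with a barrier of 12.1 kcal/mol at ωB97M-V/def2-TZVP//B3LYP-D3(BJ)/def2-SVP in the gas phase, in enthalpy, above the separated molecules. Free energy is the stop I care about, and I write down a barrier of 26.7 kcal/mol at ωB97M-V/def2-TZVP//B3LYP-D3(BJ)/def2-SVP in the gas phase, in free energy (harmonic, 1 atm), above the separated molecules.

The soft vibrations need a word. The treatment of low modes after Grimme gives each vibration an entropy between that of a harmonic oscillator and that of a free rotor, closer to the rotor the softer the vibration, while zero-point energy and enthalpy stay harmonic. With it I note a barrier of 26.8 kcal/mol at ωB97M-V/def2-TZVP//B3LYP-D3(BJ)/def2-SVP in the gas phase, in free energy (low modes after Grimme, 1 atm), above the separated molecules.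

I switch the standard state. The harmonic route now gives a barrier of 24.8 kcal/mol at ωB97M-V/def2-TZVP//B3LYP-D3(BJ)/def2-SVP in the gas phase, in free energy (harmonic, 1 M), above the separated molecules. The Grimme route gives a barrier of 24.9 kcal/mol at ωB97M-V/def2-TZVP//B3LYP-D3(BJ)/def2-SVP in the gas phase, in free energy (low modes after Grimme, 1 M), above the separated molecules.

Now I hold the geometries still and swap the method. One set of structures, the saddle point and the minima on both sides as optimised at B3LYP-D3(BJ)/def2-SVP, gives a barrier in electronic energy above the separated molecules in the gas phase of 5.2 kcal/mol at B3LYP-D3(BJ)/def2-SVP, 9.3 kcal/mol at M06-2X/6-311+G(d,p), 3.9 kcal/mol at PBE0-D3(BJ)/def2-SVP, 10.2 kcal/mol at ωB97X-D/6-311+G(d,p) and 11.2 kcal/mol at ωB97M-V/def2-TZVP. I compare each method with the one that made the geometries. Taking these in turn, from B3LYP-D3(BJ)/def2-SVP to M06-2X/6-311+G(d,p)//B3LYP-D3(BJ)/def2-SVP the barrier, counted from the separated molecules, rises by 4.1 kcal/mol; both barriers are in electronic energy in the gas phase. On the other side, from B3LYP-D3(BJ)/def2-SVP to PBE0-D3(BJ)/def2-SVP//B3LYP-D3(BJ)/def2-SVP the barrier, counted from the separated molecules, falls by 1.3 kcal/mol; both barriers are in electronic energy in the gas phase. And from B3LYP-D3(BJ)/def2-SVP to ωB97X-D/6-311+G(d,p)//B3LYP-D3(BJ)/def2-SVP the barrier, counted from the separated molecules, rises by 5.0 kcal/mol; both barriers are in electronic energy in the gas phase.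

I finish with where the step leads. The path closes with a -42.1 kcal/mol reaction energy at ωB97M-V/def2-TZVP//B3LYP-D3(BJ)/def2-SVP in the gas phase, in electronic energy, between the minima at the two ends of the path. The geometry's own method has a -37.1 kcal/mol reaction energy at B3LYP-D3(BJ)/def2-SVP in the gas phase, in electronic energy, between the minima at the two ends of the path. The separated molecules give a -48.6 kcal/mol reaction energy at ωB97M-V/def2-TZVP//B3LYP-D3(BJ)/def2-SVP in the gas phase, in electronic energy, between the separate, relaxed molecules of the two sides. On the energy of the whole step, the blind forecast of -36.0 kcal/mol for the reaction energy in electronic energy between the separate, relaxed molecules of the two sides at ωB97M-V/def2-TZVP//B3LYP-D3(BJ)/def2-SVP in the gas phase came out 12.6 kcal/mol too high. The transition state computed for this step is the endo one; the exo one lies lower in energy.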